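The forecaster could see the structures and the bonds to be made, and it could see no number from the calculation. The step as drawn runs `C[C:4](C)=[C:1]=O.CC(=O)[C:3]#[CH:8]>>CC(=O)[C:3]1=[CH:8][C:4](C)(C)[C:1]1=O`. As drawn, from left to right, this step is a [2+2] cycloaddition of a ketene with an alkyne to a cyclobutenone. Partner A is `C[C:4](C)=[C:1]=O`, which bears C1 and C4, and partner B is `[CH:8]#[C:3]C(C)=O`, which bears C3 and C8.

In the drawing, C1 is the carbon bonded to the oxygen of partner A, and C4 is the carbon with two methyl groups. In partner B, C3 bears the acetyl group and C8 is the end carbon with its hydrogen. Two new bonds form, C1-C3 and C4-C8, and they close a four-membered ring. The double bond C4-C1 drops to a single bond, and the triple bond C3-C8 ends up as a double bond in the ring.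

The forecaster reasoned that C1 would be the carbon under attack, with the cumulated carbonyl pulling electron density away from it. It reasoned that C1-C3 would be the shorter bond at the transition state, and that C4-C8 would trail as the fragment swings into the ring plane. The forecaster guessed a length for each of these two bonds. The forecaster argued that the linear triple bond would have to bend toward the ring, and it thought that the bending and the new four-membered ring would both add to the barrier. The forecaster guessed a figure for that barrier. The forecaster judged the transition state to be central because one bond would stand ahead of the other in a step that would give off energy.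

Now to the calculation, and to the geometry of the top of the path. The optimised structure has a C1-C3 distance of 1.75 Å at the transition state, and the forecast of 2.02 Å for C1-C3 came out 0.27 Å too long. The other new bond comes next: the same structure has a C4-C8 distance of 2.69 Å, and the forecast of 2.48 Å for C4-C8 came out 0.21 Å too short. For scale, the path ends with a C1-C3 distance of 1.50 Å at the product end of the path and a C4-C8 distance of 1.54 Å.

Distances alone leave open how much bonding is present. By bond order is meant the Wiberg bond order in the IAO basis, by charge the IAO charge, at B3LYP-D3(BJ)/def2-SVP. How far have the bonds come? The two new bonds stand at a C1-C3 bond order of 0.53 at the transition state and a C4-C8 bond order of 0.20. The two bonds already present in the starting molecules show a C4-C1 bond order of 1.41 and a C3-C8 bond order of 2.26. The two forming bonds have made 36% of their change in bond order on average. The blind forecast that the transition state would be central does not hold: this is an early transition state.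

The orbitals of the two molecules are worth a look too. Partner A has the HOMO of partner A at -5.9 eV at B3LYP-D3(BJ)/def2-SVP and the LUMO of partner A at -0.8 eV at B3LYP-D3(BJ)/def2-SVP. Partner B has the HOMO of partner B at -7.4 eV at B3LYP-D3(BJ)/def2-SVP and the LUMO of partner B at -1.8 eV at B3LYP-D3(BJ)/def2-SVP. The gap from the HOMO of partner B to the LUMO of partner A at B3LYP-D3(BJ)/def2-SVP, 6.6 eV, is larger than the gap from the HOMO of partner A to the LUMO of partner B at B3LYP-D3(BJ)/def2-SVP, 4.1 eV. In the calculation, partner B has given up 0.14 e of charge at the transition state, and partner A has taken up 0.14 e of charge at the transition state.

Now the energy. Unless something else is named, an energy here is an electronic energy at ωB97M-V/def2-TZVP on geometries from B3LYP-D3(BJ)/def2-SVP in the gas phase, and a barrier is counted from the separated molecules. Each partner has to pay for the shape it takes on at the top of the climb, and the electronic distortion energy of partner A at B3LYP-D3(BJ)/def2-SVP in the gas phase, 29.0 kcal/mol, is larger than that of partner B, 5.7 kcal/mol. Against that cost stands an electronic interaction energy of -14.4 kcal/mol between the two distorted partners at the transition state at B3LYP-D3(BJ)/def2-SVP in the gas phase. Over the full step, the calculation gives a -46.5 kcal/mol reaction energy in electronic energy between the separate, relaxed molecules of the two sides at ωB97M-V/def2-TZVP//B3LYP-D3(BJ)/def2-SVP in the gas phase. For the height of the climb, the barrier in electronic energy above the separated molecules in the gas phase, always with the saddle point and the minima on both sides as optimised at B3LYP-D3(BJ)/def2-SVP, comes to 20.4 kcal/mol at B3LYP-D3(BJ)/def2-SVP, 26.0 kcal/mol at B3LYP/6-31G(d), 17.4 kcal/mol at PBE0-D3(BJ)/def2-SVP, 26.0 kcal/mol at ωB97X-D/6-311+G(d,p) and 27.2 kcal/mol at ωB97M-V/def2-TZVP. The blind forecast of 29.0 kcal/mol for the barrier in electronic energy above the separated molecules at ωB97M-V/def2-TZVP//B3LYP-D3(BJ)/def2-SVP in the gas phase came out 1.8 kcal/mol too high, which counts as a hit.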